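Student: When somebody quotes the barrier for bromide taking a proton from isopropyl bromide, which number do they mean?

Tutor: Let us start with what is drawn. The substrate `C[C@H:2]([CH3:8])[Br:5]` has a carbon, C2, that bears the bromine Br5, one hydrogen and two methyl groups. One of these methyl groups is C8, and it carries H8. The other partner is the free bromide ion `[Br-:3]`. In the step, written `[Br-:3].C[C@H:2]([CH3:8])[Br:5]>>[BrH:3].C[CH:2]=[CH2:8].[Br-:5]`, Br3-H8 forms, H8-C8 breaks and C2-Br5 breaks, while C8-C2 rises to a double bond. The products are hydrogen bromide, propene and a bromide ion. The transition state has the anti shape.

A forecaster who saw only these structures reasoned as follows. The forecaster judged bromide to be a very weak base, and it reasoned that the hydrogen transfer would be reluctant. With a weak base and a decent leaving group, the forecaster expected a high barrier. For the reaction energy, the forecaster argued that a bromide ion stands on both sides, so that its solvation should largely cancel. What remained, in the forecaster's view, was the trade of two single bonds at carbon for a weaker pi bond and the bond in hydrogen bromide, and it thought that the neutral products would win little from the medium. The step was therefore expected to cost energy, with the barrier expected to lie well above that cost.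

Now the numbers need a convention: barriers are counted from the separated molecules; the geometries were optimised in that medium too; unless something else is named they are given in electronic energy, in a conductor-like polarizable continuum model of acetonitrile, at ωB97M-V/def2-TZVP//B3LYP-D3(BJ)/ma-def2-SVP (with p functions on hydrogen). With that zero, the saddle point shows a barrier in electronic energy above the separated molecules at ωB97M-V/def2-TZVP//B3LYP-D3(BJ)/ma-def2-SVP (with p functions on hydrogen) in a conductor-like polarizable continuum model of acetonitrile that comes to 28.7 kcal/mol. On the height of the climb, the blind forecast of 29.0 kcal/mol for the barrier in electronic energy above the separated molecules at ωB97M-V/def2-TZVP//B3LYP-D3(BJ)/ma-def2-SVP (with p functions on hydrogen) in a conductor-like polarizable continuum model of acetonitrile came out 0.3 kcal/mol too high, which counts as a hit. The two sides of the equation are separated by a 23.1 kcal/mol reaction energy in electronic energy between the separate, relaxed molecules of the two sides at ωB97M-V/def2-TZVP//B3LYP-D3(BJ)/ma-def2-SVP (with p functions on hydrogen) in a conductor-like polarizable continuum model of acetonitrile. The blind forecast of 17.0 kcal/mol for the reaction energy in electronic energy between the separate, relaxed molecules of the two sides at ωB97M-V/def2-TZVP//B3LYP-D3(BJ)/ma-def2-SVP (with p functions on hydrogen) in a conductor-like polarizable continuum model of acetonitrile came out 6.1 kcal/mol too low.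

The starting point of the count is your real question. The ion and the substrate can form a complex, and from there the same saddle point has a barrier in electronic energy above the complex of the two partners at ωB97M-V/def2-TZVP//B3LYP-D3(BJ)/ma-def2-SVP (with p functions on hydrogen) in a conductor-like polarizable continuum model of acetonitrile that comes to 30.9 kcal/mol. At the level of the geometries, counted from the complex of the two partners the barrier in electronic energy at B3LYP-D3(BJ)/ma-def2-SVP (with p functions on hydrogen) in a conductor-like polarizable continuum model of acetonitrile is 1.5 kcal/mol higher than counted from the separated molecules. Keep basis-set superposition in mind: with a double-zeta basis, partners that sit close use each other's basis functions, so the complex and the saddle point both come out a few kcal/mol too low relative to the separated molecules.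

The other thing that can be varied is the level of theory on fixed structures: on the geometries optimised at B3LYP-D3(BJ)/ma-def2-SVP (with p functions on hydrogen), the saddle point's and those of the minima on both sides, the barrier in electronic energy above the separated molecules in a conductor-like polarizable continuum model of acetonitrile comes to 22.9 kcal/mol at B3LYP-D3(BJ)/ma-def2-SVP (with p functions on hydrogen), 23.3 kcal/mol at B3LYP-D3(BJ)/def2-TZVP, 26.0 kcal/mol at PBE0-D3(BJ)/def2-TZVP and 28.7 kcal/mol at ωB97M-V/def2-TZVP.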